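`C[CH:8]=[C:5]=O.N#Cc1cccc([CH:4]=[O:6])c1>>C[C@H:8]1[C:5](=O)[O:6][C@H:4]1c1cccc(C#N)c1`

`O=[C:5]=[CH:8]F.N#Cc1cccc([CH:4]=[O:6])c1>>N#Cc1cccc([C@H:4]2[C@@H:8](F)[C:5](=O)[O:6]2)c1`

One class holds both reactions shown: taken from left to right as drawn, either one is a [2+2] cycloaddition of a ketene with a carbonyl compound to a beta-lactone.

Both reactions share one partner on the left-hand side, the benzaldehyde that carries a cyano group meta to its aldehyde group, with C4 as the aldehyde carbon and O6 as the aldehyde oxygen. The other partner on that side is a ketene in each case, with C8 doubly bonded to C5 and C5 doubly bonded to its own oxygen: methylketene in the methyl member, fluoroketene in the fluoro member. The right-hand side of each reaction is a single molecule, a beta-lactone, whose four-membered ring contains three carbons and one oxygen. Around that ring the atoms run C4, C8, C5, O6 and back to C4. The right-hand side has two bonds that the left-hand side lacks: C8-C4 and C5-O6 are new bonds. C8-C5 drops to a single bond, and C4-O6 drops to a single bond. The one group that is changed is the substituent on C8: a methyl group in the methyl member, a fluorine atom in the fluoro member. On each side this group sits directly on C8, an atom whose bonds change.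

The structures of reactants and products were optimised once, at B3LYP-D3(BJ)/def2-SVP, and both levels use them; lower means more negative or less positive, and a lower member is named only where the two differ by more than 1.0 kcal/mol; either member's reaction energy is a difference between the separate, relaxed molecules of the two sides: right-hand side less left-hand side; neither the kind of energy nor the medium changes: each number is an electronic reaction energy in the gas phase. At B3LYP/def2-SVP the reaction energy of the methyl member is -24.4 kcal/mol and that of the fluoro member -35.2 kcal/mol; the fluoro member's reaction energy is the lower of the two, by 10.8 kcal/mol. At B3LYP-D3(BJ)/def2-SVP, -30.6 kcal/mol is computed as the reaction energy of the methyl member, -39.8 kcal/mol as that of the fluoro member; the difference comes to 9.2 kcal/mol, and the lower value belongs to the fluoro member. Subtracting the methyl member's reaction energy from the fluoro member's gives the energy of a formal exchange: the fluoro member's reaction forwards, the methyl member's backwards. The step from B3LYP/def2-SVP to B3LYP-D3(BJ)/def2-SVP changes the reaction energy of the methyl member by -6.2 kcal/mol and that of the fluoro member by -4.6 kcal/mol; the difference reads -10.8 kcal/mol at B3LYP/def2-SVP and -9.2 kcal/mol at B3LYP-D3(BJ)/def2-SVP and so changes by 1.6 kcal/mol. For 461 pairs from 357 reactions of the class, one reaction energy shifts by 5.4 kcal/mol and a pair's difference by 0.9 kcal/mol (median sizes); in eight pairs out of ten the difference changes by 1.5 kcal/mol at most; for the 396 pairs that can be ranked at B3LYP/def2-SVP, the ranking at B3LYP-D3(BJ)/def2-SVP is the same in 379, reversed in none and too close to call in 17; this pair is part of that count. In the case of one more pair from this class, carry the difference at B3LYP/def2-SVP over unchanged; eight times out of ten the difference at B3LYP-D3(BJ)/def2-SVP lies within 1.5 kcal/mol of that; the ranking is kept in 379 of 396 ranked pairs; one reaction energy alone shifts by 5.4 kcal/mol in the median, at least double the 0.9 kcal/mol of a difference; what is measured is the change of level, not the error of either level. Carried over unchanged, this pair's difference would be off by 1.6 kcal/mol, outside the 1.5 kcal/mol allowed; and the fluoro member keeps the lower reaction energy from B3LYP/def2-SVP to B3LYP-D3(BJ)/def2-SVP.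

How often such an estimate holds was counted on some computed cases of the class; for further cases it may hold less often.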